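A: On seeing `C[S@@:5](=[O:4])[CH2:6][CH2:8]C#N`, the forecaster pictured the sulfinyl oxygen O4 as an internal base. It reasoned that O4 would take H8 from C8 while the sulfur departs from C6, with no intermediate expected.

B: The drawn structures carry that bookkeeping. H8-O4 forms, H8-C8 breaks, C6-S5 breaks. The products are `CSO` and `C=CC#N`. What did the forecaster make of the cyano group?

A: It stands on C8, the carbon that bears H8. The forecaster argued that the cyano group should acidify H8, so that the proton transfer would be the leading part of the motion. It expected some carbanion character at C8.

B: And for the geometry?

A: The forecaster reasoned that H8-C8 should be well stretched at the saddle point. It thought that C6-S5 would trail somewhat, lengthened but still holding.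

B: Where on the path did it put the saddle point?

A: The forecaster reasoned that both breaking bonds would be partly gone and the new double bond partly made, so that the transition state should be central.

B: And the height?

A: The forecaster thought that the cyano group should ease the climb compared with a plain alkyl sulfoxide. It also expected a cost for bringing O4 and H8 to the same side and for the rigid ring, so that the relief should stay limited.

B: Now the calculation. What does the ring look like?

A: The reacting atoms form a ring of five, and the calculation gives an angle H8-C8-C6-S5 of -10° at the transition state. The same geometry has lengths of 1.20 Å for H8-O4 and 1.44 Å for H8-C8 and 2.18 Å for C6-S5 at the transition state.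

B: What were the starting values of the two breaking bonds?

A: The calculation gives an H8-C8 distance of 1.11 Å at the reactant end of the path and a C6-S5 distance of 1.87 Å.

B: How far along is each bond? State the convention.

A: Here the bond orders are of Wiberg's kind, in the IAO basis and the charges are IAO charges, at B3LYP-D3(BJ)/def2-SVP. By that count H8-C8 stands at 58% of its change in bond order at the transition state, and H8-O4 stands at 56% of its change in bond order. For the bond to sulfur, C6-S5 stands at 33% of its change in bond order.

B: And the average?

A: The calculation says that on average the three forming and breaking bonds stand at 49% of their change in bond order. As for the shape, the path runs in one stage.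

B: What happens to the charge at C8?

A: The calculation gives C8 with a charge of -0.29 e at the reactant end of the path and then C8 with a charge of -0.36 e at the transition state.

B: Then the energy. Convention again.

A: For all that comes now, unless something else is named, an energy here is a free energy (harmonic, 1 M) at M06-2X/def2-TZVP on geometries from B3LYP-D3(BJ)/def2-SVP in the gas phase, and a barrier is counted from the minimum at the reactant end of the path. The calculation gives a barrier of 23.2 kcal/mol in free energy (harmonic, 1 M) above the minimum at the reactant end of the path at M06-2X/def2-TZVP//B3LYP-D3(BJ)/def2-SVP in the gas phase. Across the step it gives a reaction energy of 8.9 kcal/mol in free energy (harmonic, 1 M) between the minima at the two ends of the path at M06-2X/def2-TZVP//B3LYP-D3(BJ)/def2-SVP in the gas phase.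

B: Take the guesses one at a time. The bond from carbon to hydrogen?

A: On that length, the blind forecast of 1.38 Å for H8-C8 at the transition state came out 0.06 Å too short, which counts as a hit.

B: The bond to sulfur?

A: There, the forecast of 2.30 Å for C6-S5 came out 0.12 Å too long, which counts as a hit.

B: The place of the saddle point?

A: On that point, the blind forecast that the transition state would be central holds: this is a central transition state.

B: And the height?

A: On the height, the blind forecast of 26.0 kcal/mol for the barrier in free energy (harmonic, 1 M) above the minimum at the reactant end of the path at M06-2X/def2-TZVP//B3LYP-D3(BJ)/def2-SVP in the gas phase came out 2.8 kcal/mol too high.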